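A: `[Au+:2]<-1(<-[C:4](#[C:5]1C)c1ccc(OC)c(c1[NH2:3])[C@@H]1C(=O)NC(=O)O1)<-[C:1]1N(c2c(C)cc(cc2C)C)CCN1c1c(C)cc(C)cc1C>>[Au:2]([C:4]1c2c(c(c(OC)cc2)[C@@H]2C(=O)NC(O2)=O)[NH2+:3][C:5]=1C)<-[C:1]1N(c2c(C)cc(cc2C)C)CCN1c1c(cc(C)cc1C)C`

B: The energies and coordinates come from OrbMol v2, a neural network potential. Walk me along the drawing from the far end.

A: The far end is an oxazolidinedione ring, joined to a benzene ring through the ring carbon between its oxygen and a carbonyl. The neighbouring aromatic carbons carry a methoxy group and the amino nitrogen N3. The next aromatic carbon after N3 carries the alkyne, C4 first, then C5 with its methyl group. Au2 holds C4-C5 side-on.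

B: What else sits on Au2?

A: In the starting complex Au2 holds a dimesityl imidazolidinylidene carbene. Its carbene carbon is C1. The whole carries one positive charge in all, and the counterion was left out.

B: And what does the step do?

A: The step is the closure of a five-membered ring by a neighbouring heteroatom on a gold-bound alkyne. As drawn, C5-N3 forms, and Au2-C5 breaks. The new ring runs through N3, C5, C4 and the aromatic carbons between them. In the final drawing N3 carries both its hydrogens, and Au2 sits on C4 and C1.

B: The drawing leaves the timing open. How far has N3 come towards C5 at the top of the barrier?

A: C5-N3 is 2.29 Å at the top of the barrier and 1.51 Å in the final form.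

B: Has the metal let go of C5 by then?

A: Au2-C5 measures 2.66 Å at the top of the barrier, against 2.24 Å in the starting form and 3.07 Å in the final form. The angle Au2-C4-C5 goes from 74° through 103° at the top of the barrier to 130°.

B: What do the alkyne and the other bonds at gold do?

A: At the top of the barrier C4-C5 is 1.26 Å; it is 1.23 Å in the starting form and 1.33 Å in the final form. Au2-C4 moves from 2.23 Å through 2.08 Å at the top of the barrier to 2.04 Å. Au2-C1 is 2.03 Å in the starting form, 2.03 Å at the top of the barrier and 2.04 Å in the final form. At the top of the barrier the angle C1-Au2-C4 is 176°, in the final form 175°.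

B: And the energies?

A: OrbMol v2 imitates ωB97M-V/def2-TZVPD, and a small network taught at that level on similar steps corrected its electronic energies. The electronic energies hold no zero-point energy. Barriers are counted from the starting form, as gas-phase electronic energy. The step has a barrier of 14.7 kcal/mol. The barrier belongs to a single starting conformer. The step ends 7.2 kcal/mol below its start. The final form has a barrier of 21.9 kcal/mol for the way back.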